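Which bonds have to be made, and between which labelled atoms, in `CC[C:4]#[N+:9][O-:2].O=C1C=C(Cl)C(=O)[CH:3]=[CH:7]1>>CC[C:4]1=[N:9][O:2][C@H:7]2C(=O)C=C(Cl)C(=O)[C@@H:3]12`?

The step drawn here, read from left to right, is a 1,3-dipolar cycloaddition of a nitrile oxide to an alkene.

C4-C3 and O2-C7 are the two new bonds. No bond is lost outright. C4-N9 drops from a triple to a double bond, and C3-C7 drops to a single bond.

What does the first molecule bring? In `CC[C:4]#[N+:9][O-:2]` an ethyl group stands on C4, and C4 has a triple bond to N9. N9 has a single bond to O2. As drawn, N9 carries a positive formal charge and O2 a negative one.

What does the second molecule bring? `O=C1C=CC(=O)C(Cl)=C1` is a benzoquinone with one chlorine: a six-membered carbon ring with two carbonyl groups opposite each other and two carbon-carbon double bonds.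

Which of its double bonds takes part? It is C3-C7, the one without chlorine. C3 and C7 each bear one hydrogen, and each is bonded to a carbonyl carbon. The chlorine stands on the other double bond, on the carbon bonded to the same carbonyl carbon as C3.

What is new in the product? In `CC[C:4]1=[N:9][O:2][C@H:7]2C(=O)C=C(Cl)C(=O)[C@@H:3]12` a five-membered ring of C4, N9, O2, C7 and C3 is fused to the six-membered ring along C3-C7. C4 now bears the ethyl group, a double bond to N9 and a bond to C3. C7 bears O2 and its hydrogen, C3 its hydrogen, and the formal charges are gone.

Counted from the complex of the two partners: electronic energies, gas phase, geometries from B3LYP-D3(BJ)/def2-SVP throughout. From the separated molecules this step's barrier at B3LYP-D3(BJ)/def2-SVP reads 1.0 kcal/mol; they first bind to a complex 12.6 kcal/mol below them, and from that complex the barriers here are counted. Keep basis-set superposition in mind: with a double-zeta basis, partners that sit close use each other's basis functions, so the complex and the saddle point both come out a few kcal/mol too low relative to the separated molecules.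

From B3LYP-D3(BJ)/def2-SVP to ωB97M-V/def2-TZVP this step's barrier goes from 13.6 kcal/mol to 15.4 kcal/mol: by +1.8 kcal/mol. For that change the class's median is +2.7 kcal/mol over 1,474 steps computed alike; eight of ten lie between +1.7 kcal/mol and +3.5 kcal/mol; this step lies inside that span. Add the class's median to a barrier at B3LYP-D3(BJ)/def2-SVP: in eight of ten or more of these steps the sum lay within 1.0 kcal/mol of the barrier at ωB97M-V/def2-TZVP; on a next step of the class allow for as much. For this step too the sum came within the allowance: 16.3 kcal/mol, 0.9 kcal/mol from its barrier at ωB97M-V/def2-TZVP; with nothing added the two barriers lie 1.8 kcal/mol apart; this step is one of the 1,474 steps counted.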